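`O=[c:9]1[o:6][n:1][c:2](-[c:3]2c(F)c(F)c(F)c(F)c2F)[o:4]1`

As drawn, a pentafluorophenyl ring is attached to C2 through its carbon C3, and C9 carries an exocyclic carbonyl oxygen. The whole reaction: `O=[c:9]1[o:6][n:1][c:2](-[c:3]2c(F)c(F)c(F)c(F)c2F)[o:4]1>>O=[C:9]=[O:6].Fc1c(F)c(F)[c:3]([N:1]=[C:2]=[O:4])c(F)c1F`. The step drawn here, read from left to right, is a loss of carbon dioxide from a dioxazolone to an isocyanate (the Lossen type).

The heterocycle in the reactant has five ring atoms: C9, O6, N1, C2 and O4, with O4 closing back onto C9. C9 stands between the two ring oxygens, O6 and O4, and the carbonyl oxygen is its third neighbour. N1 has no substituent of its own, just its ring neighbours O6 and C2. C2 has three neighbours: N1, O4 and the aryl carbon C3. Both carbons flanking C3 bear fluorine, as do the other three aryl carbons, so no position on that ring carries hydrogen. No formal charges are drawn on any atom.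

Three bonds break in this step: C3-C2, N1-O6 and C9-O4. One bond forms: C3-N1. So the aryl group is bonded to C2 on the left and to N1 on the right. C2-O4 and O6-C9 each rise to a double bond. Losing N1-O6 and C9-O4 opens the heterocycle at two places, so two molecules stand on the right. In `[O:4]=[C:2]=[N:1][c:3]1c(F)c(F)c(F)c(F)c1F`, N1 bears the aryl ring through the new C3-N1 bond, and C2 has just N1 and O4 as neighbours, with no carbon substituent. In `O=[C:9]=[O:6]`, C9 holds O6 and the former carbonyl oxygen, each doubly bonded.

Electronic energies in the gas phase, barriers from the reactant at its lowest located minimum; both levels on geometries from B3LYP-D3(BJ)/def2-SVP. This step's barrier reads 37.5 kcal/mol at B3LYP-D3(BJ)/def2-SVP and 33.5 kcal/mol at B3LYP-D3(BJ)/def2-TZVP, a move by -4.0 kcal/mol. The 213 steps of its class computed alike show -4.0 kcal/mol in the median for that change, eight of ten between -4.5 kcal/mol and -3.1 kcal/mol: this step lies inside that span. For a next step of this class computed alike: add the class's median to the barrier at B3LYP-D3(BJ)/def2-SVP and allow for 0.9 kcal/mol: in eight of ten or more of these steps the sum lay that near the barrier at B3LYP-D3(BJ)/def2-TZVP. For this step the sum is 33.5 kcal/mol and the barrier at B3LYP-D3(BJ)/def2-TZVP 33.5 kcal/mol: 0.0 kcal/mol apart, within the allowance; with nothing added the two barriers lie 4.0 kcal/mol apart; this step is itself among the 213 steps counted.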